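Take the reaction as drawn, `Fc1ccc([C:2]#[N+:1][CH2-:8])cc1.Fc1ccc([C:6]#[CH:4])cc1>>Fc1ccc([C:2]2=[N:1][CH2:8][CH:4]=[C:6]2c2ccc(F)cc2)cc1`, and look at which groups sit on the atoms that react. As drawn, from left to right, this step is a 1,3-dipolar cycloaddition of a nitrile ylide to an alkyne. What is the molecule `[CH2-:8][N+:1]#[C:2]c1ccc(F)cc1`? It is a chain of three heavy atoms, C2, N1 and C8. C2 carries a fluorophenyl ring, with the fluorine para to the point of attachment, and you see it joined by a triple bond to N1, which bears the formal positive charge. C8 is the methylene end, with two hydrogens and the formal negative charge. And the partner, `[CH:4]#[C:6]c1ccc(F)cc1`? It is a terminal alkyne: C6 carries the same kind of fluorophenyl ring, and C4, at the other end of the triple bond, carries one hydrogen. Which bonds must change? Two bonds form: C2-C6 joins the two carbons that bear the aryl rings, and C8-C4 joins the methylene end to the alkyne carbon that bears the hydrogen. C6-C4, a triple bond in the alkyne, is drawn as a double bond in the product. What is new in `Fc1ccc([C:6]2=[CH:4][CH2:8][N:1]=[C:2]2c2ccc(F)cc2)cc1`? You now have a five-membered ring, and its one nitrogen, N1, is doubly bonded within that ring and carries no formal charge. Barriers from the separated molecules, in electronic energy, in the gas phase, on geometries optimised at B3LYP-D3(BJ)/def2-SVP. This step's barrier reads 3.3 kcal/mol at B3LYP-D3(BJ)/def2-SVP and 5.1 kcal/mol at B3LYP-D3(BJ)/def2-TZVP, a move by +1.8 kcal/mol. Its class, 415 steps computed alike, has a median of +1.6 kcal/mol for that change, with eight of ten from +1.3 kcal/mol to +2.2 kcal/mol: this step lies inside that span. Take what B3LYP-D3(BJ)/def2-SVP gives for the barrier of a next step computed alike, add the class's median, and the result estimates the B3LYP-D3(BJ)/def2-TZVP barrier within an allowance of 0.6 kcal/mol: in the class itself that held for eight of ten or more of the steps. By themselves this step's two barriers differ by 1.8 kcal/mol; adding the median gives 4.9 kcal/mol and leaves 0.2 kcal/mol: within the allowance. This step is itself among the 415 steps counted.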